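The bonds to be made and broken are read from the labelled reaction `C[N:10]1[C:8](=[O:1])[C:7](=[O:5])[CH:4]=[C:3]1c1ccc(-c2ncco2)cc1>>C/[N:10]=[C:3](\c1ccc(-c2ncco2)cc1)[CH:4]=[C:7]=[O:5].[C-:8]#[O+:1]`: N10-C8 and C8-C7 break, and no bond forms between atoms that start apart. As drawn, from left to right, this step is a loss of carbon monoxide from a pyrrole-2,3-dione to an imidoylketene.

The reactant `C[N:10]1[C:8](=[O:1])[C:7](=[O:5])[CH:4]=[C:3]1c1ccc(-c2ncco2)cc1` contains a five-membered ring of N10, C8, C7, C4 and C3. N10 carries a methyl group and is joined to both C8 and C3. C8 and C7 are adjacent carbonyl carbons: C8 bears O1 and C7 bears O5. C4 carries a hydrogen and is double-bonded to C3. C3 carries the aryl group, a benzene ring with an oxazole ring at the position para to C3. The oxazole is attached through its carbon between nitrogen and oxygen. The methyl and aryl groups stay on N10 and C3 as drawn, and none of their own bonds appears among those that change.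

Breaking N10-C8 and C8-C7 takes C8 out of the ring with O1 still attached. This pair leaves as carbon monoxide, `[C-:8]#[O+:1]`, in which C8-O1 rises to a triple bond. The ring is open in the other product, `C/[N:10]=[C:3](/[CH:4]=[C:7]=[O:5])c1ccc(-c2ncco2)cc1`, a chain running from N10 through C3 and C4 to C7. In this chain, N10-C3 rises to a double bond, C4-C3 drops to a single bond and C7-C4 rises to a double bond. C7-O5 is drawn as a double bond on both sides of the arrow. New in this product are the imine unit at N10 and C3 and the ketene unit at C4, C7 and O5.

Counted from the reactant at its lowest located minimum: electronic energies, gas phase, geometries from B3LYP-D3(BJ)/def2-SVP throughout. 43.3 kcal/mol at M06-2X/def2-TZVP, 43.3 kcal/mol at ωB97M-V/def2-TZVP: this step's barrier moves by 0.0 kcal/mol between the two. Its class, 176 steps computed alike, has a median of +0.1 kcal/mol for that change, with eight of ten from -0.3 kcal/mol to +0.5 kcal/mol: this step lies inside that span. A small median move, +0.1 kcal/mol: what counts on a next step of this class computed alike is the allowance, 0.4 kcal/mol around the barrier at M06-2X/def2-TZVP with the median added: it held in eight of ten or more of these steps. For this step the sum is 43.4 kcal/mol and the barrier at ωB97M-V/def2-TZVP 43.3 kcal/mol: 0.1 kcal/mol apart, within the allowance; with nothing added the two barriers lie 0.0 kcal/mol apart; this step is one of the 176 steps counted.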